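`C[S@:1](=O)c1ccc(OC(F)(F)F)cc1.C[C:6](=[O:7])[O:8][OH:9]`

The sulfur S1 of the sulfoxide carries a methyl group, an oxygen and a benzene ring, and that ring has a trifluoromethoxy group para to S1. In the peracid, the carbon C6 bears a methyl group, the carbonyl oxygen O7 and the peroxy oxygen O8; O8 is bonded to O9, and O9 carries H9. The change is drawn as `C[S@:1](=O)c1ccc(OC(F)(F)F)cc1.C[C:6](=[O:7])[O:8][OH:9]>>C[S@:1](=O)(c1ccc(OC(F)(F)F)cc1)=[O:9].C[C:6]([OH:7])=[O:8]`. As drawn, from left to right, this step is an oxidation of a sulfoxide to a sulfone by a peracid. The barrier is computed for the neutral sulfoxide and the neutral peracid in the gas phase, so it gives no rate, and this step alone does not show how a sulfoxide compares with its sulfide.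

Start at the sulfur, the one reacting atom in the sulfoxide. The S1-O9 bond forms, and S1 now bears two oxygens, the one it started with and O9. The O9-O8 bond breaks, and the peroxy link is gone. The rest of the change lies along the peracid, where the atoms run as a chain: H9, O9, O8, C6, O7. The O9-H9 bond breaks and the H9-O7 bond forms, which puts the hydrogen at the other end of that chain. At C6 the two oxygens swap their parts: O8-C6 rises to a double bond, and C6-O7 drops to a single bond. C6 is now the carbon of a carboxylic acid, with O8 as its carbonyl oxygen and O7 as its hydroxyl oxygen.

Geometries from B3LYP-D3(BJ)/def2-SVP; on them electronic energies in the gas phase, barriers from the separated molecules. At B3LYP-D3(BJ)/def2-SVP this step's barrier is 5.3 kcal/mol, at ωB97M-V/def2-TZVP 17.9 kcal/mol: a move by +12.6 kcal/mol. Among the 44 steps of its class computed alike the median move is +11.9 kcal/mol; between +11.0 kcal/mol and +13.0 kcal/mol lie eight of ten: this step lies inside that span. Take the barrier at B3LYP-D3(BJ)/def2-SVP of a next step computed alike and add the median of its class; the barrier at ωB97M-V/def2-TZVP should lie within 1.1 kcal/mol of that: the sum lay that near in eight of ten or more of the steps counted. If nothing is added, this step's barrier at B3LYP-D3(BJ)/def2-SVP is 12.6 kcal/mol off the one at ωB97M-V/def2-TZVP; with the median added the sum reads 17.2 kcal/mol and misses by 0.7 kcal/mol: within the allowance. This step is itself among the 44 steps counted.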